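`COC[C@@H:1]1[CH:8]=[CH:7][CH2:3][O:4][S@:2]1=O>>COC/[CH:1]=[CH:8]/[CH:7]=[CH2:3].O=[S:2]=[O:4]`

`O=[S@@:2]1[O:4][CH2:3][CH:7]=[CH:8][C@H:1]1C1CC1>>O=[S:2]=[O:4].C1CC1/[CH:1]=[CH:8]/[CH:7]=[CH2:3]`

The pair shown is made of two reactions of a single class: from left to right as drawn, a retro-hetero-Diels-Alder loss of sulfur dioxide from a sultine to a diene each time. Both members share one six-membered ring, running C1, S2, O4, C3, C7, C8 and back to C1, with a further oxygen on S2 outside the ring. This ring molecule is the whole left-hand side of the methoxymethyl member and of the cyclopropyl member. The right-hand side of each holds two separate molecules: sulfur dioxide, made of S2, O4 and the further oxygen, and an open-chain diene with the carbon chain C1, C8, C7, C3. In both members the C1-S2 bond and the C3-O4 bond are lost. C1-C8, C7-C3 and O4-S2, each single on the left-hand side, each rise to a double bond on the right-hand side, and C8-C7 drops to a single bond. The one group that is changed stands on C1: a methoxymethyl group in the methoxymethyl member, a cyclopropyl group in the cyclopropyl member. On the left-hand side that group is attached directly to C1, a ring atom bonded to S2. On the right-hand side it is attached to the same atom, now one end of the diene, with C3 at the other end.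

A difference of 1.0 kcal/mol or less is too close to call; above that, the lower reaction energy is the more negative or less positive one; the four numbers rest on the structures optimised in the gas phase; neither the kind of energy nor the level changes: each number is an electronic reaction energy at B3LYP-D3(BJ)/def2-SVP; right-hand side less left-hand side, taken between the separate, relaxed molecules of the two sides: that is either member's reaction energy. The reaction energies in the gas phase are 15.2 kcal/mol (the methoxymethyl member) and 13.2 kcal/mol (the cyclopropyl member); the difference comes to 2.0 kcal/mol, and the lower value belongs to the cyclopropyl member. The methoxymethyl member's reaction energy in a conductor-like polarizable continuum model of toluene amounts to 15.3 kcal/mol, the cyclopropyl member's to 13.5 kcal/mol; the two differ by 1.8 kcal/mol, with the cyclopropyl member the lower. The difference, the cyclopropyl member's reaction energy less the methoxymethyl member's, is what a formal exchange would cost or give: the cyclopropyl member's reaction forwards together with the methoxymethyl member's backwards. As the medium changes, the methoxymethyl member's reaction energy shifts by +0.1 kcal/mol, the cyclopropyl member's by +0.3 kcal/mol; that takes the difference from -2.0 kcal/mol to -1.8 kcal/mol: a change of 0.2 kcal/mol. In this class, where 240 pairs of 221 reactions are counted, 0.2 kcal/mol is the median size of a difference's change, 0.3 kcal/mol that of a reaction energy's shift; in eight pairs out of ten the change is 0.4 kcal/mol or less; a lower member can be named in the gas phase in 132 pairs: in the conductor-like model of toluene the same member is lower in 125, the other in none, and the call is too close in 7; this pair was itself counted. If the pair is a new one of this class, take the difference in the conductor-like model of toluene to be its value in the gas phase: within 0.4 kcal/mol of that value eight times out of ten; the lower member stays the lower in 125 of 132 pairs that can be ranked; one reaction energy alone shifts by 0.3 kcal/mol in the median, more than the 0.2 kcal/mol of a difference but short of double; agreement between the two settings is counted; the accuracy of the continuum model is a separate matter. For this pair the rule is off by 0.2 kcal/mol, a miss within the 0.4 kcal/mol that covers eight pairs in ten; the ranking is the same both times: the cyclopropyl member lies lower in the gas phase and in the conductor-like model of toluene.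

How often such an estimate holds was counted on some computed cases of the class; for further cases it may hold less often.

The def2-SVP basis is too small for the bonds of oxidised sulfur. On the same geometries the more reliable ωB97M-V/def2-TZVP gives gas-phase reaction energies of +8.7 kcal/mol for the methoxymethyl member and +7.4 kcal/mol for the cyclopropyl member.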